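The bonds to be made and broken run between the labelled atoms of `[N-:8]=[N+:9]=[O:6].C[C:4](CC#N)=[CH2:2]>>C[C@@:4]1(CC#N)[O:6][N:9]=[N:8][CH2:2]1`. As drawn, from left to right, this step is a 1,3-dipolar cycloaddition of nitrous oxide to an alkene. Two new bonds stand on the product side: O6-C4 and N8-C2. No bond is gone outright: C4-C2 drops to a single bond, and O6-N9 drops to a single bond. On the left, nitrous oxide is a chain of three atoms, with N9 in the middle bearing the formal plus charge, N8 at one end bearing the formal minus charge, and O6 at the other end. Its partner is an alkene and also a nitrile: C2 is the methylene end, and C4 carries a methyl group and a cyanomethyl group. The product is a five-membered ring of one oxygen, two nitrogens and two carbons, with a nitrogen-nitrogen double bond and no formal charges. In it, C4 is a stereocentre, drawn as one configuration.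

All energies are electronic energies in the gas phase; reaction energies are differences between the separate, relaxed molecules of the two sides; both levels are run on one set of geometries, from B3LYP-D3(BJ)/def2-SVP. For this step the calculation gives a reaction energy of -11.2 kcal/mol at M06-2X/def2-TZVP and of -13.4 kcal/mol at ωB97M-V/def2-TZVP; that is a shift of -2.2 kcal/mol. Among the 284 steps counted for this class, the shift has a median of -2.3 kcal/mol, eight of ten from -2.9 kcal/mol to -1.8 kcal/mol; among those counted, this step lies inside that span. For a further step in this class, take 2.3 kcal/mol off the value at M06-2X/def2-TZVP, and the result estimates that step's reaction energy at ωB97M-V/def2-TZVP; 0.6 kcal/mol is the margin, as far as that span reaches from the median; what the margin covers is the shift's spread among the counted steps, not the error of either level. For this step the rule yields -11.2 kcal/mol less 2.3 kcal/mol, that is -13.5 kcal/mol, where ωB97M-V/def2-TZVP gives -13.4 kcal/mol, a gap of 0.1 kcal/mol, inside the margin; the rule aside, 2.2 kcal/mol separates the value at M06-2X/def2-TZVP from the value at ωB97M-V/def2-TZVP.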